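`[Rh+2:2]<-1<-2<-3<-4([O:4]C(=[O:1])C)(<-[n:5]5c(-c6[cH:6]ccs6)cc(C(=O)Nc6ncncc6)c6c5n(nc6)C(C)C)<-[cH]5[cH-]4[cH]1[cH]3[cH]52`

A: Start with what stays the same on both sides: N5 of the pyridine ring sits on Rh2, a pyrazole ring is fused to that pyridine ring and carries an isopropyl group on nitrogen, and an amide arm runs out to a pyrimidine ring. `[Rh+2:2]<-1<-2<-3<-4([O:4]C(=[O:1])C)(<-[n:5]5c(-c6[cH:6]ccs6)cc(C(=O)Nc6ncncc6)c6c5n(nc6)C(C)C)<-[cH]5[cH-]4[cH]1[cH]3[cH]52>>[Rh+2:2]<-1<-2<-3<-45(<-[O:4]=C([OH:1])C)(<-[n:5]6c(cc(c7cnn(c67)C(C)C)C(=O)Nc6ccncn6)-c6[c:6]5ccs6)<-[cH]5[cH]4[cH]1[cH]3[cH-]25`

B: Behind the structures and energies stands OrbMol v2, a neural network potential.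

A: Then let us read the drawing together, beginning with the kind of step.

B: What happens here is a carbon-hydrogen cleavage at rhodium in which a bound carboxylate takes the hydrogen.

A: What sits on the metal?

B: At the start Rh2 bears cyclopentadienyl and acetate. The acetate holds Rh2 through O4, and O1 stays off the metal.

A: Which atoms move?

B: As drawn, Rh2-C6 and H6-O1 form, and C6-H6 breaks. C6 belongs to the thiophene ring, next to the carbon that joins that ring to the pyridine ring. In the final drawing Rh2, N5 and C6 share a five-membered ring, and acetic acid sits on Rh2 through O4.

A: Does C6 already reach the metal before the step begins?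

B: At the start C6 is within reach of Rh2, a contact that is not drawn. At the transition state Rh2-C6 stands at 2.19 Å; it is 2.47 Å at the start and 2.01 Å at the end.

A: How far has the hydrogen travelled at the saddle point?

B: C6-H6 passes from 1.08 Å at the start to 1.26 Å in the transition structure. H6-O1 is 1.39 Å at the saddle point and 0.98 Å at the end.

A: What angle does it make on its way between the two heavy atoms?

B: The angle C6-H6-O1 is 174° in the transition state.

A: Does O4 stay on the metal all the way?

B: Rh2-O4 is 2.04 Å at the start, 2.07 Å in the transition structure and 2.14 Å at the end.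

A: And what do the angles at Rh2 look like?

B: The angle O4-Rh2-C6 measures 96° in the transition state. The angle N5-Rh2-C6 passes from 79° at the transition state to 79° at the end.

A: Now the energies, and first what was computed. The complex is a cation with one charge, taken without a counterion.

B: OrbMol v2 was fitted to ωB97M-V/def2-TZVPD, and a small network taught at that level on like steps corrected the electronic energies.

A: A note before the figures.

B: Energies are gas-phase electronic energy, measured from the starting minimum.

A: The step takes a climb of 6.9 kcal/mol to the saddle point.

B: A single starting conformer stands behind the barrier.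

A: The barrier counts from the form with a free carboxylate arm, not from the chelate.

B: Counted from the start, the final form is 13.8 kcal/mol lower.

A: The final form then faces a return barrier of 20.7 kcal/mol.

B: The electronic energies contain no zero-point energy, and a hydrogen moves in this step.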